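Start with the groups on the reacting atoms, as drawn in `COc1ccc([N:1]=[N+:6]=[N-:8])cc1.N#C[C:5](C#N)=[CH2:7]>>COc1ccc([N:1]2[N:6]=[N:8][CH2:7][C:5]2(C#N)C#N)cc1`. Look at the left-hand partner. N1 sits on a benzene ring, and that ring carries a methoxy group para to N1. N1 is bonded to N6, and N6 is bonded to the terminal N8. N6 bears a formal positive charge and N8 a formal negative one.

Now you turn to the second partner. C5 carries two cyano groups, C7 is a methylene end with two hydrogens, and C5 and C7 are joined by a double bond. On the right-hand side of the scheme you find a five-membered ring. What do you have to change to get there? Two new bonds form. N1-C5 forms at the carbon with the two cyano groups, and N8-C7 forms at the methylene end. As drawn, C5-C7 drops to a single bond, and so does N1-N6.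

As drawn, from left to right, this step is a 1,3-dipolar cycloaddition of an azide to an alkene.

You need two conventions for the numbers ahead. Note the setting, unless another is named: electronic energy, B3LYP-D3(BJ)/def2-SVP, the gas phase, with a barrier measured from the complex of the two partners. Note also that bond orders are Wiberg bond orders in the IAO basis.

Now follow the path from the reactant end, with your eye on N1-C5 and N8-C7. 4% into the stretch of the path in which the bonds change, the electronic energy at B3LYP-D3(BJ)/def2-SVP in the gas phase stands at 7.0 kcal/mol above the complex of the two partners; N1-C5 is 2.69 Å long (bond order 0.03), N8-C7 is 2.49 Å long (0.08).

Where does the transition state lie? The transition state is reached at 42% of the stretch of the path in which the bonds change.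

How high is it? For that point the calculation gives a barrier that comes to 18.1 kcal/mol in electronic energy above the complex of the two partners at B3LYP-D3(BJ)/def2-SVP in the gas phase. Beside it stands a barrier that comes to 23.5 kcal/mol in electronic energy above the complex of the two partners at ωB97M-V/def2-TZVP//B3LYP-D3(BJ)/def2-SVP in the gas phase.

How far have the two forming bonds come at the transition state? At the transition state the two forming bonds stand, on average, at 37% of their change in bond order; under 40% counts as early and over 60% as late, so it is early; the per cent of the stretch measures something else, the place on the way.

Do the two new bonds change together or one after the other? Along the path N8-C7 changes before N1-C5. N8-C7 has made half of its change by 41% of the stretch of the path in which the bonds change, and N1-C5 has made half of its change by 72% of that stretch. The path runs in one stage.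

Now look again at N1-C5, the bond at the carbon with the two cyano groups, and at N8-C7 at the methylene end. 73% into the stretch of the path in which the bonds change, the electronic energy at B3LYP-D3(BJ)/def2-SVP in the gas phase stands at 11.3 kcal/mol above the complex of the two partners; N1-C5 is 2.02 Å long (bond order 0.48), N8-C7 is 1.53 Å long (0.91).

The path goes on beyond the point at 73% of that stretch: the energy there is still 17.9 kcal/mol above the minimum at the product end of the path. The computed step has a -6.6 kcal/mol reaction energy in electronic energy between the minima at the two ends of the path at B3LYP-D3(BJ)/def2-SVP in the gas phase.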